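`CCOC(=O)CC[C@H:8]([CH3:5])[O:9][C:7](SC)=[S:3]>>CCOC(=O)CC[CH:8]=[CH2:5].CS[C:7](=[O:9])[SH:3]`

`CS[C:7](=[S:3])[O:9][C@H:8](CCCOC(C)=O)[CH3:5]>>CS[C:7]([SH:3])=[O:9].CC(=O)OCCC[CH:8]=[CH2:5]`

As drawn, from left to right, either reaction is a Chugaev elimination.

Both the ethoxycarbonyl member and the acetoxymethyl member carry the same reacting core, a methyl xanthate of a secondary alcohol. In each, C7 bears the thione sulfur S3, a methylthio group and O9; O9 is bonded to C8, and C8 bears a hydrogen, the methyl carbon C5 with its hydrogen H5, and a carbon chain. In both reactions H5-S3 forms, H5-C5 breaks and C8-O9 breaks. C5-C8 rises to a double bond, O9-C7 rises to a double bond and C7-S3 drops to a single bond. The reacting atoms H5, S3, C7, O9, C8 and C5 form a ring of six atoms at the transition state. The one changed group lies on the chain, which starts with two methylene carbons from C8. In the ethoxycarbonyl member the second methylene carbon bears an ethoxycarbonyl group; in the acetoxymethyl member it bears an acetoxymethyl group. The group stands on neither a reacting atom nor an atom next to one. Each reaction gives a terminal alkene, with C5 and C8 as its double bond, that keeps the changed group, and the same second product, in which C7 carries O9 as carbonyl oxygen, the methylthio group and S3 with H5 attached.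

Both members' barriers are counted from the reactant at its lowest located minimum; the level and the medium stay the same throughout: B3LYP-D3(BJ)/def2-SVP, in the gas phase; which barrier is the lower is said only for gaps over 1.0 kcal/mol; both kinds of energy rest on the geometries computed at B3LYP-D3(BJ)/def2-SVP, and the harmonic frequencies are computed there too; 298.15 K and 1 atm, ideal gas, are the conditions of the free energies. In electronic energy one finds a barrier of 34.4 kcal/mol for the ethoxycarbonyl member and of 35.0 kcal/mol for the acetoxymethyl member: 0.6 kcal/mol apart, and so too close to call. In free energy the barrier is 29.6 kcal/mol for the ethoxycarbonyl member and 31.0 kcal/mol for the acetoxymethyl member; the ethoxycarbonyl member's is the lower by 1.4 kcal/mol. Going from electronic energy to free energy, the barrier of the ethoxycarbonyl member moves by -4.8 kcal/mol, that of the acetoxymethyl member by -4.0 kcal/mol; with its sign, as the acetoxymethyl member's barrier less the ethoxycarbonyl member's, the gap reads +0.6 kcal/mol and then +1.4 kcal/mol: a move of 0.8 kcal/mol. Over 117 counted pairs, made of 137 reactions of this class, by size, the median move is 5.1 kcal/mol for a barrier and 0.7 kcal/mol for a gap, and eight gaps of ten move by 1.3 kcal/mol or less; 85 of the pairs have a gap that is called in electronic energy: in free energy the order is kept in 71 of these, turned round in none and too close to call in 14; the count takes in this pair too. With a further pair of the class in view, the gap in free energy is estimated as the gap in electronic energy, plus or minus 1.3 kcal/mol in eight cases of ten; the barriers themselves move at least twice as far: 5.1 kcal/mol in the median against 0.7 kcal/mol; what is counted is what the change of the kind of energy does to a pair's gap, not the error of the harmonic treatment. With 0.8 kcal/mol, the move of this pair's gap lies within the allowance of 1.3 kcal/mol; too close to call in electronic energy, the pair's order is called in free energy: the ethoxycarbonyl member has the lower barrier.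

How often such an estimate holds was counted on some computed cases of the class; for further cases it may hold less often.

Outside that comparison, on the same geometries, the more reliable ωB97M-V/def2-TZVP gives electronic barriers of 41.6 kcal/mol for the ethoxycarbonyl member and 41.5 kcal/mol for the acetoxymethyl member.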